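Student: How high is the barrier when this carboxylate reacts with bromoethane, and what does the transition state look like?

Tutor: Begin with the drawing: `c1(c2c(cc(OC3(CCC3)[C:8](=O)[O-:1])c1Cl)C[C@@](C1CCCC1)(C2=O)C)Cl.C[CH2:6][Br:4]>>C1CC([C:8](=O)[O:1][CH2:6]C)(C1)Oc1c(c(Cl)c2C([C@@](C)(Cc2c1)C1CCCC1)=O)Cl.[Br-:4]`

O1 carries the formal negative charge of the carboxylate group, whose carbon is C8. C8 is bonded to a ring carbon that also bears an ether oxygen, and that oxygen links to a benzene ring with two chlorines. The ring carbon belongs to a ring of four carbons. On the other partner, C6 is a methylene carbon that bears a methyl group and Br4. The drawing asks for two changes: O1-C6 forms and C6-Br4 breaks.

The change drawn is an SN2 attack on an alkyl halide by a carboxylate.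

From the structures, the forecaster reasoned that charge spread over two oxygens would make the carboxylate only moderately reactive. It thought the neighbouring ether oxygen would make the carboxylate slightly less basic. The forecaster expected the methyl group on C6 to raise the barrier. The forecaster argued that a carbon-oxygen bond should replace a weaker carbon-bromine bond, so the transition state should be somewhat early to central. O1-C6 should then be clearly longer at the saddle point than in the product. C6-Br4 should be stretched beyond its length in the reactant.

Take the two outer pictures: the reactant side has C6-Br4 measuring 1.98 Å at the start of the path, and the product side has O1-C6 measuring 1.45 Å in the path's last minimum.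

So what does the transition state look like? The optimised structure has 2.04 Å for O1-C6 and 2.49 Å for C6-Br4 at the transition state, alongside an angle O1-C6-Br4 of 167° at the transition state. On the forming bond, the blind guess of 2.03 Å for O1-C6 in the transition structure came out 0.01 Å too short. The guess of 2.37 Å for C6-Br4 lay 0.12 Å too short.

How far has each bond changed? Bond orders (Wiberg) and charges were computed with GFN2-xTB. The computed structure carries a bond order of 0.30 for O1-C6 at the saddle and a bond order of 0.53 for C6-Br4.

Which partner gives electrons? The substrate has given up charge at the transition state, and the bromoethane has taken up charge at the saddle point.

Now your first question, the height of the climb. A neural network potential named OrbMol v2 produced the structures and energies. Barriers start from the partners' complex, as gas-phase free energy (298 K, 1 atm, low modes after Grimme), if nothing else is said. The computation yields a 17.4 kcal/mol barrier. The blind guess of 17.0 kcal/mol for the barrier came out 0.4 kcal/mol too low. The path was traced from a single initial conformer. The potential mimics ωB97M-V with def2-TZVPD.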